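We stand at the reactant end of the path, and we put the whole step on the board: `Fc1cc[nH:9][c:3](=[O:7])n1.[OH2:1]>>Fc1cc[n:9][c:3]([OH:7])n1.[OH2:1]`. On the left we have a six-membered ring with two nitrogens. N9 carries H9, C3 carries O7 through a double bond, and C3 sits between N9 and the second ring nitrogen. A fluorine stands on the ring carbon next to that second nitrogen. Beside the ring we draw one water molecule, with O1 bearing H1. On the right the former H9 sits on O1, the former H1 sits on O7, and N9 has no hydrogen.

Reading the two sides against each other, we find that two bonds form and two break. H9-O1 forms and O7-H1 forms. H9-N9 breaks and O1-H1 breaks. C3-O7 drops to a single bond. The water hands over H1 and takes up H9, so a water molecule stands on the right as well. As drawn, from left to right, this step is a tautomerisation by a 1,3-proton shift over one relay molecule.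

Three things are open for us: the place of the transition state, the height of the climb, and how the four bonds move relative to one another. We take each one when the path brings us to it. We fix our conventions now. For all that comes, energies are given in electronic energy at B3LYP-D3(BJ)/ma-def2-SVP (with p functions on hydrogen) in a conductor-like polarizable continuum model of water and a barrier is counted from the complex of the two partners, unless something else is named; the geometries were optimised in that medium too. Also, by bond order is meant the Wiberg bond order in the IAO basis.

Now we watch H9 and H1 and the atoms on either side of them. In the calculation, once 1% of the stretch of the path in which the bonds change lies behind, the electronic energy at B3LYP-D3(BJ)/ma-def2-SVP (with p functions on hydrogen) in a conductor-like polarizable continuum model of water has come to 1.2 kcal/mol above the complex of the two partners; H9-O1 measures 1.75 Å (bond order 0.10), O7-H1 measures 1.72 Å (0.12), H9-N9 measures 1.04 Å (0.77), O1-H1 measures 0.99 Å (0.75).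

Where on the way does the transition state lie? The transition state lies at 54% of the stretch of the path in which the bonds change.

Here we look at H9 between N9 and O1, and at H1 between O1 and O7. On the computed path, once 54% of the stretch of the path in which the bonds change lies behind, the electronic energy at B3LYP-D3(BJ)/ma-def2-SVP (with p functions on hydrogen) in a conductor-like polarizable continuum model of water has come to 15.7 kcal/mol above the complex of the two partners; H9-O1 measures 1.12 Å (bond order 0.52), O7-H1 measures 1.36 Å (0.32), H9-N9 measures 1.43 Å (0.35), O1-H1 measures 1.12 Å (0.54).

The point at 54% of that stretch is not the path's end: its energy stands 9.7 kcal/mol above the minimum at the product end of the path. The calculation gives a 6.0 kcal/mol reaction energy in electronic energy between the minima at the two ends of the path at B3LYP-D3(BJ)/ma-def2-SVP (with p functions on hydrogen) in a conductor-like polarizable continuum model of water.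

How high is the climb from the complex? The computed path carries a barrier that comes to 15.7 kcal/mol in electronic energy above the complex of the two partners at B3LYP-D3(BJ)/ma-def2-SVP (with p functions on hydrogen) in a conductor-like polarizable continuum model of water. Beside it stands a barrier that comes to 16.9 kcal/mol in electronic energy above the complex of the two partners at ωB97M-V/def2-TZVP//B3LYP-D3(BJ)/ma-def2-SVP (with p functions on hydrogen) in a conductor-like polarizable continuum model of water.

The path has a single stage.

Do the bonds change together or one after the other? Along the path H9-O1 and H9-N9 change together, and along the path O7-H1 and O1-H1 change together.

And where along the stretch does each pair reach the midpoint of its change? H9-O1 reaches half of its change at 48% of the stretch of the path in which the bonds change, and H9-N9 reaches half of its change at 49% of that stretch. For the other pair, O7-H1 reaches half of its change at 58% of that stretch, and O1-H1 reaches half of its change at 58% of that stretch.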